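Let's start at the reactant end of the path, with the two partners still unchanged. Here is the step as drawn, with labels on the reacting atoms: `[cH:3]1[cH:5][n:9][n:11][cH:6][n:7]1.C[C:1](C(F)(F)F)=[CH2:8]>>C[C@@:1]1(C(F)(F)F)[C@@H:5]2[CH:3]=[N:7][C@@H:6]([N:11]=[N:9]2)[CH2:8]1`. As drawn, from left to right, this step is a Diels-Alder reaction of an azine with an alkene.

Look at the ring on the left. You have six atoms, C3, C5, N9, N11, C6 and N7, in that order around the ring, and C3, C5 and C6 each carry one hydrogen. What stands opposite C5? C6 does, with two atoms between them on either side: N9 and N11 along one edge, C3 and N7 along the other. Now the alkene. C1 carries a methyl group and a trifluoromethyl group, and C8 is the methylene end of the double bond.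

What has to change on the way to the right-hand side? Two bonds form, C5-C1 and C6-C8, and no bond breaks. C1-C8 drops to a single bond. N9-N11 rises to a double bond, and so does C3-N7. C5-N9, N11-C6, C3-C5 and C6-N7 each drop to a single bond. Count the links between C5 and C6 in the drawn product and you find three bridges of two atoms each: C3 and N7, N9 and N11, C1 and C8.

That leaves three things open. Where on the path does the transition state lie? How high is it? And do the two new bonds change together or one after the other?

You need two conventions for the walk. Energies are given in electronic energy at B3LYP-D3(BJ)/def2-SVP in the gas phase, unless something else is named, and a barrier is counted from the complex of the two partners. Also, by bond order is meant the Wiberg bond order in the IAO basis.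

Now look at the two gaps that have to close, C5 to C1 and C6 to C8. 3% into the stretch of the path in which the bonds change, the electronic energy at B3LYP-D3(BJ)/def2-SVP in the gas phase stands at 10.9 kcal/mol above the complex of the two partners; C5-C1 is 2.69 Å long (bond order 0.05), C6-C8 is 2.56 Å long (0.06). Stay with those two distances and go on along the path. 49% into that stretch the energy stands at 23.7 kcal/mol; C5-C1 is 2.25 Å long (bond order 0.31), C6-C8 is 2.12 Å long (0.37). The point at 49% of that stretch is not the path's end: its energy stands 31.4 kcal/mol above the minimum at the product end of the path. The step has a -7.7 kcal/mol reaction energy in electronic energy between the minima at the two ends of the path at B3LYP-D3(BJ)/def2-SVP in the gas phase.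

Where, then, does the transition state lie? The transition state lies at 53% of the stretch of the path in which the bonds change. Judged by how far the bond changes have come, the transition state is central. How high is it? The climb to that saddle point comes to a barrier of 23.9 kcal/mol in electronic energy above the complex of the two partners at B3LYP-D3(BJ)/def2-SVP in the gas phase. Beside it stands a barrier of 25.8 kcal/mol in electronic energy above the complex of the two partners at ωB97M-V/def2-TZVP//B3LYP-D3(BJ)/def2-SVP in the gas phase.

And the two new bonds: together, or one after the other? Along the path the bonds change in one stage. Take the two new bonds by name. C5-C1 reaches half of its change at 61% of the stretch of the path in which the bonds change, and C6-C8 reaches half of its change at 56% of that stretch. For steps of this kind the more reliable ωB97M-V/def2-TZVP puts the reaction energy about 6 kcal/mol lower than B3LYP-D3(BJ)/def2-SVP does, which would make it about -14 kcal/mol for this step.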